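I start with the drawing. My reactant is `[CH2:6]=[CH:4][CH2:9][O:5][c:8]1[cH:3][cH:7][cH:12][c:1](OC(F)(F)F)c1`. C8 carries O5, and O5 leads through C9 to C4 and on to the terminal carbon C6. C4 and C6 share the double bond of the allyl group. C3 sits next to C8 and still bears its hydrogen. C1 carries the trifluoromethoxy group, and one ring carbon separates C1 from C8.

My product is `[CH2:9]=[CH:4][CH2:6][C@@H:3]1[CH:7]=[CH:12][C:1](OC(F)(F)F)=C[C:8]1=[O:5]`. I read the changes off the two structures. O5-C9 breaks. C3-C6 is the new bond. C8-O5 rises to a double bond, and so does C9-C4. C4-C6 drops to a single bond, and so does C3-C8. In the ring, C7-C12 rises to a double bond, while C3-C7 and C12-C1 drop to single bonds.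

As drawn, from left to right, this step is a Claisen-type [3,3]-sigmatropic rearrangement of an allyl vinyl or allyl aryl ether, sulfide or amine.

At the saddle point, C3, C8, O5, C9, C4 and C6 form a ring of six atoms, a chair. That saddle point and the minima on both sides were optimised at B3LYP-D3(BJ)/def2-SVP. Every other level is a single point on those structures.

So I have three questions. How high is the barrier at the geometry's own level? What does each single point give? How far does each one stand from the geometry's own level?

I need an energy now. The level is B3LYP-D3(BJ)/def2-SVP in the gas phase and the energies are given in electronic energy, unless something else is named; a barrier is counted from the reactant at its lowest located minimum. The step faces a barrier of 34.1 kcal/mol in electronic energy above the reactant at its lowest located minimum at B3LYP-D3(BJ)/def2-SVP in the gas phase. I turn to the single points. The first carries a barrier of 37.4 kcal/mol in electronic energy above the reactant at its lowest located minimum at B3LYP/def2-SVP//B3LYP-D3(BJ)/def2-SVP in the gas phase. The second has a barrier of 34.9 kcal/mol in electronic energy above the reactant at its lowest located minimum at PBE0-D3(BJ)/def2-TZVP//B3LYP-D3(BJ)/def2-SVP in the gas phase. The third brings a barrier of 39.1 kcal/mol in electronic energy above the reactant at its lowest located minimum at M06-2X/6-311+G(d,p)//B3LYP-D3(BJ)/def2-SVP in the gas phase. The fourth comes with a barrier of 39.7 kcal/mol in electronic energy above the reactant at its lowest located minimum at ωB97X-D/def2-TZVP//B3LYP-D3(BJ)/def2-SVP in the gas phase.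

Now I compare the two ends of the step. I start with a reaction energy in electronic energy between the separate, relaxed molecules of the two sides at B3LYP-D3(BJ)/def2-SVP in the gas phase that comes to 9.1 kcal/mol. Next I note a reaction energy in electronic energy between the separate, relaxed molecules of the two sides at B3LYP/def2-SVP//B3LYP-D3(BJ)/def2-SVP in the gas phase that comes to 9.6 kcal/mol. Then I have a reaction energy in electronic energy between the separate, relaxed molecules of the two sides at PBE0-D3(BJ)/def2-TZVP//B3LYP-D3(BJ)/def2-SVP in the gas phase that comes to 7.4 kcal/mol. After that stands a reaction energy in electronic energy between the separate, relaxed molecules of the two sides at M06-2X/6-311+G(d,p)//B3LYP-D3(BJ)/def2-SVP in the gas phase that comes to 8.7 kcal/mol. I close this list with a reaction energy in electronic energy between the separate, relaxed molecules of the two sides at ωB97X-D/def2-TZVP//B3LYP-D3(BJ)/def2-SVP in the gas phase that comes to 6.7 kcal/mol.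

That leaves the shifts. I take the dispersion term on its own. At B3LYP-D3(BJ)/def2-SVP, in electronic energy, the D3(BJ) dispersion term lowers the barrier, counted from the reactant at its lowest located minimum, by 3.4 kcal/mol. The three levels with another basis set come next. Going from B3LYP-D3(BJ)/def2-SVP to PBE0-D3(BJ)/def2-TZVP//B3LYP-D3(BJ)/def2-SVP, in electronic energy in the gas phase, moves the barrier, counted from the reactant at its lowest located minimum, by 0.8 kcal/mol, which counts as about the same. I move to the next one. Going from B3LYP-D3(BJ)/def2-SVP to M06-2X/6-311+G(d,p)//B3LYP-D3(BJ)/def2-SVP, in electronic energy in the gas phase, raises the barrier, counted from the reactant at its lowest located minimum, by 5.0 kcal/mol. One level remains. Going from B3LYP-D3(BJ)/def2-SVP to ωB97X-D/def2-TZVP//B3LYP-D3(BJ)/def2-SVP, in electronic energy in the gas phase, raises the barrier, counted from the reactant at its lowest located minimum, by 5.6 kcal/mol.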